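`COC(=O)[C:5]#[N+:6][S-:1].CCO[C:9]1=[CH:7]CCC1`

Methyl ester group on C5, ethoxy group on C9, a single hydrogen on C7: these are the groups at the reacting atoms in `COC(=O)[C:5]#[N+:6][S-:1].CCO[C:9]1=[CH:7]CCC1>>CCO[C@:9]12CCC[C@H:7]1[C:5](C(=O)OC)=[N:6][S:1]2`. The step drawn here, read from left to right, is a 1,3-dipolar cycloaddition of a nitrile sulfide to an alkene.

The nitrile sulfide is a short chain. S1 is bonded to N6, N6 is triple-bonded to C5, and C5 carries the carbonyl carbon of the ester, which ends in a methoxy group. As drawn, N6 has a formal positive charge and S1 a formal negative charge, and the molecule is neutral overall. The alkene is a cyclopentene, a five-membered carbon ring with the double bond C7-C9 inside it. Three methylene groups make up the rest of that ring. C9 bears the ethoxy oxygen and one ring methylene; C7 bears its hydrogen and another ring methylene.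

The atoms of the nitrile sulfide that meet the alkene are C5 and S1, the two ends of the chain. C5-C7 forms and S1-C9 forms, two new bonds in the same step. C7-C9 drops to a single bond. C5-N6, a triple bond as drawn in the nitrile sulfide, is a double bond in the product. The product has no formal charges. New in it is a five-membered ring of S1, N6, C5, C7 and C9, fused to the carbon ring along C7-C9. C9 now bears sulfur and the ethoxy group on one carbon, and C7 keeps its hydrogen and carries C5, which still holds the ester.

Electronic energies in the gas phase, barriers from the complex of the two partners; both levels on geometries from B3LYP-D3(BJ)/def2-SVP. From the separated molecules this step's barrier at M06-2X/def2-TZVP reads 7.9 kcal/mol; they first bind to a complex 6.2 kcal/mol below them, and from that complex the barriers here are counted. At M06-2X/def2-TZVP this step's barrier is 14.1 kcal/mol, at ωB97M-V/def2-TZVP 13.6 kcal/mol: a move by -0.5 kcal/mol. Its class, 667 steps computed alike, has a median of -0.9 kcal/mol for that change, with eight of ten from -1.5 kcal/mol to -0.3 kcal/mol: this step lies inside that span. For a next step of this class computed alike: add the class's median to the barrier at M06-2X/def2-TZVP and allow for 0.6 kcal/mol: in eight of ten or more of these steps the sum lay that near the barrier at ωB97M-V/def2-TZVP. For this step the sum is 13.2 kcal/mol and the barrier at ωB97M-V/def2-TZVP 13.6 kcal/mol: 0.4 kcal/mol apart, within the allowance; without the median added the miss is 0.5 kcal/mol; this step is itself among the 667 steps counted.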